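`N#C[C:9]1(C#N)[CH:3]=[CH:7][CH:2]=[CH:1][CH2:10][S:8]1(=O)=O`

Two cyano groups sit on C9 and two oxygens on S8, while C10 is a plain methylene end. S8 is bonded to both C9 and C10. Next to C9 stands C3 and next to C10 stands C1, the outer carbons of a conjugated diene. The reactant is a seven-membered ring. The step as drawn is `N#C[C:9]1(C#N)[CH:3]=[CH:7][CH:2]=[CH:1][CH2:10][S:8]1(=O)=O>>N#C[C:9](C#N)=[CH:3]/[CH:7]=[CH:2]\[CH:1]=[CH2:10].O=[S:8]=O`.

The step drawn here, read from left to right, is a cheletropic loss of sulfur dioxide from a 2,7-dihydrothiepine 1,1-dioxide to a hexa-1,3,5-triene whose middle double bond is cis along the chain.

Two bonds break, C9-S8 and C10-S8, and S8 leaves with its two oxygens as sulfur dioxide. C9-C3, C7-C2 and C1-C10 each rise to a double bond; C3-C7 and C2-C1 each drop to a single bond.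

From the structures one would expect the two cyano groups to make C9-S8 the weaker of the breaking bonds. The forecaster pictured a twisted path, and it judged that the flexible ring should keep the cost of that twist within bounds. For the balance of the whole step, one would expect two carbon-sulfur bonds to be traded against one more carbon-carbon pi bond and free sulfur dioxide, and that exchange should sit close to even. The forecaster thought that conjugation of the new double bond at C9 with both cyano groups and the rest of the triene should tip the balance slightly downhill.

For the energies that follow, unless something else is named, an energy here is an electronic energy at ωB97M-V/def2-TZVP on geometries from B3LYP-D3(BJ)/def2-SVP in the gas phase, and a barrier is counted from the reactant at its lowest located minimum. For the step itself the calculation finds a 24.1 kcal/mol barrier in electronic energy above the reactant at its lowest located minimum at ωB97M-V/def2-TZVP//B3LYP-D3(BJ)/def2-SVP in the gas phase. Concerning the height of the climb, the blind forecast of 27.0 kcal/mol for the barrier in electronic energy above the reactant at its lowest located minimum at ωB97M-V/def2-TZVP//B3LYP-D3(BJ)/def2-SVP in the gas phase lies 2.9 kcal/mol over the calculated value.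

What is quoted as the barrier depends on the kind of energy, and the kinds can be taken in turn. Zero-point energy is the vibrational energy that a molecule retains even in its lowest vibrational state. With that term included, the saddle point stands behind a 22.2 kcal/mol barrier in electronic energy with zero-point energy above the reactant at its lowest located minimum at ωB97M-V/def2-TZVP//B3LYP-D3(BJ)/def2-SVP in the gas phase. Enthalpy comes next, with a 22.6 kcal/mol barrier in enthalpy above the reactant at its lowest located minimum at ωB97M-V/def2-TZVP//B3LYP-D3(BJ)/def2-SVP in the gas phase. The harmonic treatment then yields a 21.2 kcal/mol barrier in free energy (harmonic, 1 atm) above the reactant at its lowest located minimum at ωB97M-V/def2-TZVP//B3LYP-D3(BJ)/def2-SVP in the gas phase. Treating the low modes after Grimme yields a 21.5 kcal/mol barrier in free energy (low modes after Grimme, 1 atm) above the reactant at its lowest located minimum at ωB97M-V/def2-TZVP//B3LYP-D3(BJ)/def2-SVP in the gas phase. For the other standard state the calculation has a 21.2 kcal/mol barrier in free energy (harmonic, 1 M) above the reactant at its lowest located minimum at ωB97M-V/def2-TZVP//B3LYP-D3(BJ)/def2-SVP in the gas phase and a 21.5 kcal/mol barrier in free energy (low modes after Grimme, 1 M) above the reactant at its lowest located minimum at ωB97M-V/def2-TZVP//B3LYP-D3(BJ)/def2-SVP in the gas phase.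

The starting point of the count is a separate matter, and this step has one molecule on the reactant side. The path itself begins from a minimum of its own; from there the climb comes to a 24.1 kcal/mol barrier in electronic energy above the minimum at the reactant end of the path at ωB97M-V/def2-TZVP//B3LYP-D3(BJ)/def2-SVP in the gas phase.

The path ends at a -1.2 kcal/mol reaction energy in electronic energy between the minima at the two ends of the path at ωB97M-V/def2-TZVP//B3LYP-D3(BJ)/def2-SVP in the gas phase. The same path also has a -9.3 kcal/mol reaction energy in electronic energy between the minima at the two ends of the path at B3LYP-D3(BJ)/def2-SVP in the gas phase. The products, once apart, give a -1.9 kcal/mol reaction energy in electronic energy between the separate, relaxed molecules of the two sides at ωB97M-V/def2-TZVP//B3LYP-D3(BJ)/def2-SVP in the gas phase. The blind forecast of -4.0 kcal/mol for the reaction energy in electronic energy between the separate, relaxed molecules of the two sides at ωB97M-V/def2-TZVP//B3LYP-D3(BJ)/def2-SVP in the gas phase lies 2.1 kcal/mol under the calculated value.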